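On seeing the structures, the forecaster thought of a ring enlargement. The reactant `[H]/[N:3]=[C:9](\C)[CH:5]1C[C:8]1=C` has a three-membered ring that holds C5 and C8. C8 carries an exocyclic methylene group, and C5 is joined to C9, the carbon of the imine whose nitrogen is N3. In the product `C=[C:8]1C[CH:5]=[C:9](C)[NH:3]1` the ring has five members and N3 is one of them. As drawn, C5-C8 breaks and C8-N3 forms. As drawn too, C5-C9 rises to a double bond and C9-N3 drops to a single bond.

What did the forecaster make of this? The forecaster reasoned, mistakenly, that the methylene group on C8 would share whatever is left at C8 once the ring bond stretches; in fact, breaking that bond leaves a vinylic σ orbital on C8, orthogonal to the π bond. It reasoned that the character developing at C5 would be spread over C5, C9 and N3. Opening the small ring was expected to help as well. The forecaster argued that these features should bring the barrier down, but it thought that the carbon-carbon bond would have to be close to cleaved before the new bond to nitrogen gave anything back. The rearrangement should therefore still demand heat, in the forecaster's view. The forecaster pictured a saddle point with both changing bonds long, and it expected the contact to nitrogen to be the longer of the two. The forecaster judged that the transition state would be central.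

What has to be known before any of this can be weighed? To begin with, whether there is one saddle point between the two structures and what moves in it. In the calculation the path has a single stage, and the optimised saddle point, where the reacting atoms form a ring of four atoms, has a single imaginary frequency of 672i cm-1. Which bonds carry that motion? Within the mode, C8-N3 makes up 51% of the stretching of the two forming and breaking bonds in the imaginary mode, and C5-C8 makes up 49% of the stretching of the two forming and breaking bonds in the imaginary mode.

How long is the ring bond there? The starting point is C5-C8 measuring 1.48 Å at the reactant end of the path. The saddle point shows C5-C8 measuring 2.01 Å at the transition state. The forecast of 2.20 Å for C5-C8 was 0.19 Å too long.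

And the contact from C8 to the nitrogen? The computed structure has C8-N3 measuring 2.19 Å, against C8-N3 measuring 1.39 Å at the product end of the path. On this distance, the blind forecast of 2.30 Å for C8-N3 at the transition state was 0.11 Å too long, which counts as a hit.

Lengths tell where the atoms stand; what the climb costs is a separate question, and it needs a convention for the energies. Here it is: unless something else is named, an energy here is an electronic energy at ωB97M-V/def2-TZVP on geometries from B3LYP-D3(BJ)/def2-SVP in the gas phase, and a barrier is counted from the minimum at the reactant end of the path. The climb comes out as a 56.2 kcal/mol barrier in electronic energy above the minimum at the reactant end of the path at ωB97M-V/def2-TZVP//B3LYP-D3(BJ)/def2-SVP in the gas phase. The blind forecast of 38.0 kcal/mol for the barrier in electronic energy above the minimum at the reactant end of the path at ωB97M-V/def2-TZVP//B3LYP-D3(BJ)/def2-SVP in the gas phase was 18.2 kcal/mol too low. What lies on the other side? Between the two ends the calculation finds a -30.1 kcal/mol reaction energy in electronic energy between the minima at the two ends of the path at ωB97M-V/def2-TZVP//B3LYP-D3(BJ)/def2-SVP in the gas phase.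

One question is left: where on the way from reactant to product does the saddle point stand? Distances alone do not answer it, so a measure of bonding is wanted, and its meaning has to be fixed: by bond order is meant the Wiberg bond order in the IAO basis, by charge the IAO charge, at B3LYP-D3(BJ)/def2-SVP. The analysis of the bonding shows C5-C8 with a bond order of 0.47 at the transition state and C8-N3 with a bond order of 0.34. How much of its change has each made? By this measure, C5-C8 has covered 52% of the way to its product bond order, while C8-N3 has covered 28% of the way to its product bond order. The calculation adds that at the transition state, C5-C8 is further along than C8-N3. The bonds that only change their order stand as C5-C9 with a bond order of 1.27 at the transition state and C9-N3 with a bond order of 1.62. For the pair of forming and breaking bonds, the two forming and breaking bonds have made 40% of their change in bond order on average. As to the place of the saddle point on the path, the blind forecast that the transition state would be central does not hold: the saddle point is early.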